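The methyl member: `c1ccc([C:2]([CH:3]=[C:6]=[O:10])=[O:1])cc1.C[C:8]#[CH:7]>>C[c:8]1[o:1][c:2](-c2ccccc2)[cH:3][c:6](=[O:10])[cH:7]1`. The methoxy member: `c1ccc([C:2]([CH:3]=[C:6]=[O:10])=[O:1])cc1.CO[C:8]#[CH:7]>>CO[c:8]1[o:1][c:2](-c2ccccc2)[cH:3][c:6](=[O:10])[cH:7]1`.

The pair shown is made of two reactions of a single class: each time, from left to right as drawn, a [4+2] cycloaddition of an alpha-oxoketene with an alkyne to a 4H-pyran-4-one.

Both reactions start from the same molecule on the left, the alpha-oxoketene `[O:10]=[C:6]=[CH:3][C:2](=[O:1])c1ccccc1`. It has O1 double-bonded to C2, which also carries the phenyl ring, and C2 is joined through C3 to the ketene end, where C3 is double-bonded to C6 and C6 to O10. Its partner on the left is a terminal alkyne, `[CH:7]#[C:8]C` in the methyl member and `[CH:7]#[C:8]OC` in the methoxy member, with a triple bond between C8 and C7. The right-hand side of each reaction is one molecule, `C[c:8]1[cH:7][c:6](=[O:10])[cH:3][c:2](-c2ccccc2)[o:1]1` for the methyl member and `CO[c:8]1[cH:7][c:6](=[O:10])[cH:3][c:2](-c2ccccc2)[o:1]1` for the methoxy member, and it contains a six-membered ring. That ring runs from O1 through C2, C3, C6, C7 and C8 back to O1. Two bonds form: O1-C8 and C6-C7. No pair of atoms bonded on the left is separated on the right. Read with its double bonds placed, the ring shows these changes: O1-C2 drops to a single bond, C3-C6 drops to a single bond, C2-C3 rises to a double bond, and C8-C7 drops from a triple to a double bond. The one group that is changed stands on C8: a methyl group in the methyl member, and in the methoxy member a methoxy group joined through its oxygen. On the left it sits on the alkyne carbon C8. On the right it sits on the ring carbon C8, next to O1, and C8 is an atom whose bonds change.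

Only the kind of energy changes; level and medium stay B3LYP-D3(BJ)/def2-SVP and the gas phase; neither kind of energy has structures of its own: structures and harmonic frequencies are those of B3LYP-D3(BJ)/def2-SVP; a difference of 1.0 kcal/mol or less is too close to call; above that, the lower reaction energy is the more negative or less positive one; a reaction energy is, for both members, the difference between the separate, relaxed molecules of the two sides, left-hand side subtracted from right-hand side; in the free energies the temperature is 298.15 K and each molecule is an ideal gas at 1 atm; a product that is one molecule has less free motion than the two reactants had, and only the free energy counts that loss of entropy. Taken in electronic energy, the reaction energy is -63.6 kcal/mol in the methyl member's case and -75.8 kcal/mol in the methoxy member's, so that the methoxy member lies 12.2 kcal/mol lower. The methyl member's reaction energy in free energy amounts to -45.8 kcal/mol, the methoxy member's to -55.9 kcal/mol; the methoxy member's reaction energy is the lower of the two, by 10.1 kcal/mol. On paper, the methoxy member's reaction forwards and the methyl member's backwards add up to an exchange, whose energy is the methoxy member's reaction energy less the methyl member's. As the kind of energy changes, the methyl member's reaction energy shifts by +17.8 kcal/mol, the methoxy member's by +19.9 kcal/mol; the difference between the two changes by 2.1 kcal/mol, from -12.2 kcal/mol to -10.1 kcal/mol. In this class, where 335 pairs of 231 reactions are counted, the median sizes are 18.8 kcal/mol for the shift of a reaction energy and 0.5 kcal/mol for the change of a difference; in eight pairs out of ten the change stays at 1.1 kcal/mol or less; a lower member can be named in electronic energy in 218 pairs: in free energy the same member is lower in 202, the other in none, and the call is too close in 16; the pairs counted for the class include this pair. For a pair of the class that was not counted, no correction is applied: the difference in electronic energy is taken over in free energy, and eight times out of ten that misses by 1.1 kcal/mol or less; the lower member stays the lower in 202 of 218 pairs that can be ranked; one reaction energy alone shifts by 18.8 kcal/mol in the median, at least double the 0.5 kcal/mol of a difference; the counts compare one setting with the other and give no verdict on the harmonic treatment. This pair's own difference changes by 2.1 kcal/mol between the two settings, outside the rule's 1.1 kcal/mol; and the methoxy member keeps the lower reaction energy from electronic energy to free energy.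

How often such an estimate holds was counted on some computed cases of the class; for further cases it may hold less often.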